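`FC(F)[C:9]#[N+:8][S-:7].O=S(=O)(c1ccc(Cl)cc1)[C:1]#[N:2]`

Two bonds to make, C9-N2 and S7-C1, and none to break outright: `FC(F)[C:9]#[N+:8][S-:7].O=S(=O)(c1ccc(Cl)cc1)[C:1]#[N:2]>>O=S(=O)(c1ccc(Cl)cc1)[c:1]1[s:7][n:8][c:9](C(F)F)[n:2]1`. As drawn, from left to right, this step is a 1,3-dipolar cycloaddition of a nitrile sulfide to a cyano group. Start with the left-hand molecule, the nitrile sulfide. C9 carries a difluoromethyl group and is triple-bonded to N8. S7 is the terminal atom, on N8. Formal charges are drawn on this molecule: plus on N8, minus on S7. The reacting ends here are C9 and S7, with N8 between them. Next, the right-hand molecule, a sulfonyl cyanide. Its sulfonyl sulfur bears a para-chlorophenyl ring and the cyano group, attached through C1, with N2 as the terminal atom, triple-bonded to C1. Both atoms of the cyano group react. The new bond S7-C1 joins the negatively charged end of the nitrile sulfide to the cyano carbon, the carbon bearing the sulfonyl group. The new bond C9-N2 joins the carbon end to the cyano nitrogen. C9-N8 and N2-C1, both triple on the left, are ring bonds on the right, each pair of atoms still joined. The product side is one molecule, drawn without formal charges. Its five-membered ring holds one sulfur, two nitrogens and two carbons, and it has two substituents, the arylsulfonyl group and the difluoromethyl group. Read round the ring, the atoms run S7, N8, C9, N2, C1, and back to S7. The class is one in which two molecules become one; a reaction energy here is the product side's energy less the reactant side's, taken between the separate, relaxed molecules of the two sides; a single level serves throughout, B3LYP-D3(BJ)/def2-SVP in the gas phase, for geometries and harmonic frequencies too; free energies are for ideal gases at 298.15 K, each species at 1 atm. For this step the calculation gives a reaction energy of -66.7 kcal/mol in electronic energy and of -49.1 kcal/mol in free energy: its correction is +17.6 kcal/mol. Two molecules end as one, so free motion has turned into vibration: the entropy term alone comes to +15.0 kcal/mol; zero-point energy and thermal enthalpy make up the other +2.6 kcal/mol of the correction. Over all 22,021 computed steps in which two molecules become one, whatever their class, none larger than 28 non-hydrogen atoms, the correction has a median of +18.1 kcal/mol, and four in five lie between +16.1 kcal/mol and +19.7 kcal/mol; without a class to go by, the estimate is the electronic reaction energy plus 18.1 kcal/mol, give or take 2.0 kcal/mol. The margin is too narrow for some kinds of joining, though, whose correction is only about 15 kcal/mol. For the 61 steps counted in this class alone the correction has a median of +17.4 kcal/mol and spans +16.4 kcal/mol to +18.3 kcal/mol in four cases of five; this step lies inside that range. For a further step of the class: add 17.4 kcal/mol to its electronic reaction energy to obtain the one in free energy; margin 1.0 kcal/mol (how far that range reaches from its median); both margins are on the correction between the two kinds of energy, neither on the level's own error. For this step the count of molecules alone leads to -48.6 kcal/mol, the calculation to -49.1 kcal/mol: a gap of 0.5 kcal/mol, inside the count's margin of 2.0 kcal/mol. The class's rule yields -66.7 kcal/mol plus 17.4 kcal/mol, that is -49.3 kcal/mol, and leaves 0.2 kcal/mol to the computed -49.1 kcal/mol: inside the class's margin of 1.0 kcal/mol; here the class's rule comes nearer.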